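The reaction is drawn as `O[C@@H]1[C@@H](CO)O[C@@H](NC(=O)c2scc(c2)[C:7]#[CH:9])[C@H](O)[C@H]1O.c1c(OC)ccc(c1)[N:8]=[N+:4]=[N-:1]>>C(N[C@@H]1O[C@H](CO)[C@H]([C@@H]([C@H]1O)O)O)(=O)c1scc(-[c:7]2[n:8](-c3ccc(cc3)OC)[n:4][n:1][cH:9]2)c1`. On the left, the substrate has a thiophene ring with a terminal alkyne on it: C7 is bonded to the ring and C9 carries the hydrogen. The same thiophene bears an amide whose nitrogen sits on a sugar ring. In the anisyl azide, N8 is bonded to the methoxyphenyl ring, N4 stands in the middle of the azide and N1 is the outermost nitrogen. In the product, C9-N1 and C7-N8 are new bonds. That product holds a five-membered triazole ring, with the anisyl ring on one nitrogen and the thiophene on the neighbouring carbon.

Read left to right, the step is a cycloaddition of an azide to a terminal alkyne that gives the 1,5-triazole.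

The forecaster was shown the structures, the changing bonds, the method and what was asked, but no number. The forecaster reasoned that the amide should withdraw electrons only weakly through the thiophene ring. It reasoned that the anisyl group should make the azide only slightly more nucleophilic. The forecaster expected the cost of bending both partners to be the main part of the barrier. It also reasoned that the sugar hydroxyl groups and the amide should hold the partners together, and that some of that attraction should be lost at the transition state. The forecaster expected the two aryl groups to begin to press on each other there. It concluded that both effects should raise the barrier.

The forecaster expected the two forming bonds to differ noticeably in length at the transition state. It reasoned that the open carbon C9 could approach closely. It argued that bonding there would place developing charge or radical character on C7, where the thienyl ring could stabilize it. It expected the thienyl ring on C7 to face the anisyl group on N8, and it expected C7-N8 to be the longer of the two bonds.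

The neural network potential OrbMol v2 yielded coordinates and energies. The potential was built to copy ωB97M-V with def2-TZVPD. Energies and geometries both carry a correction from a small network trained on like steps at the potential's target DFT level. Throughout, the measure is gas-phase electronic energy, from the complex of the two partners.

The calculation puts the step at an activation barrier of 30.4 kcal/mol. The blind guess of 24.0 kcal/mol for the barrier lies 6.4 kcal/mol under the calculated value. Next comes a reaction energy of -61.1 kcal/mol between the two end minima. The product has a C9-N1 distance of 1.36 Å in the path's last minimum and C7-N8 measuring 1.36 Å at the path's product end. The barrier counts from one arrangement and conformer of the partners, and a lower one is not ruled out.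

Now the saddle point. Bond orders (Wiberg) and charges are from GFN2-xTB. The alkyne and azide bonds show C9-C7 with a bond order of 2.50 at the saddle point, N8-N4 with a bond order of 1.45 and N4-N1 with a bond order of 2.04. The two forming bonds carry C9-N1 with a bond order of 0.33 and C7-N8 with a bond order of 0.22. The substrate has given up electron density at the transition state, and the anisyl azide has taken up electron density at the saddle point.

The computed structure has C9-N1 of length 2.06 Å at the saddle. The guess of 2.05 Å for C9-N1 is 0.01 Å shorter than the calculated value. On the side of the anisyl-bearing nitrogen stands C7-N8 measuring 2.17 Å at the saddle; the forecast of 2.27 Å for C7-N8 is 0.10 Å longer than the calculated value. The drawing leaves out a hydrogen bond from a hydroxyl hydrogen to a bridging oxygen (five bonds from N8), present at all three points.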